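The groups around the reacting atoms can be read off the structures as drawn: `C[C:8]#[N+:6][CH2-:4].C[C:1](C1CC1)=[CH2:2]>>C[C:8]1=[N:6][CH2:4][C@@:1](C)(C2CC2)[CH2:2]1`. The step drawn here, read from left to right, is a 1,3-dipolar cycloaddition of a nitrile ylide to an alkene.

In `[CH2-:4][N+:6]#[C:8]C` the reacting atoms run in a chain from C8 through N6 to C4. C8 carries a methyl group and is triple-bonded to N6, which bears the formal positive charge; C4 is a methylene end with the formal negative charge. In `[CH2:2]=[C:1](C)C1CC1` the double bond C2-C1 joins a terminal methylene, C2, to C1, which carries a methyl group and a cyclopropyl group. Each end of the chain meets one alkene carbon: the new bond C8-C2 forms at the methylene end of the alkene, and the new bond C4-C1 forms at its substituted end. C2-C1 drops to a single bond. The product `C[C:8]1=[N:6][CH2:4][C@@:1](C)(C2CC2)[CH2:2]1` has a new five-membered ring of C8, N6, C4, C1 and C2, with a double bond from C8 to N6 and no formal charges. C1 now bears four carbon substituents and is a stereocentre as drawn.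

Gas phase, electronic energies, barriers from the separated molecules; the geometries come from B3LYP-D3(BJ)/def2-SVP. Between B3LYP/def2-SVP and B3LYP-D3(BJ)/def2-SVP this step's barrier moves by -7.3 kcal/mol: from 13.4 kcal/mol to 6.1 kcal/mol. Among the 105 steps of its class computed alike the median move is -7.1 kcal/mol; between -8.1 kcal/mol and -6.3 kcal/mol lie eight of ten: this step lies inside that span. What carries over to a next step computed alike is the barrier at B3LYP/def2-SVP plus the class's median, with an allowance of 1.0 kcal/mol, as an estimate of the barrier at B3LYP-D3(BJ)/def2-SVP: the sum lay that near in eight of ten or more of the steps counted. Taken as it is, this step's barrier at B3LYP/def2-SVP misses the one at B3LYP-D3(BJ)/def2-SVP by 7.3 kcal/mol; the sum with the median, 6.3 kcal/mol, is 0.2 kcal/mol off, within the allowance. This step does not belong to the 105 steps counted.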